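`Br[C:8]#[N+:6][O-:4].CCS(=O)(=O)[C:1]#[N:3]`

Bromine sits on C8 of the nitrile oxide `Br[C:8]#[N+:6][O-:4]`, and an ethylsulfonyl group sits on C1 of the cyanide `CCS(=O)(=O)[C:1]#[N:3]`; the product as drawn is `CCS(=O)(=O)[c:1]1[o:4][n:6][c:8](Br)[n:3]1`. As drawn, from left to right, this step is a 1,3-dipolar cycloaddition of a nitrile oxide to a cyano group. In the nitrile oxide, N6 carries a formal positive charge and the terminal oxygen O4 a formal negative charge. In the second reactant, ethanesulfonyl cyanide, C1 and N3 are the carbon and the nitrogen of the cyano group. N3 and O4 each stand at the end of their molecule and carry no substituent. The product is one neutral molecule, an oxadiazole: a five-membered ring of O4, N6, C8, N3 and C1, holding one oxygen, two nitrogens and two carbons. Two bonds are new on the product side. C8-N3 forms between the carbon of the nitrile oxide and the nitrogen of the cyano group, and O4-C1 forms between the oxygen of the nitrile oxide and the carbon of the cyano group. C8-N6 drops to a double bond of the ring, and N3-C1 drops to a double bond of the ring. The formal charges on N6 and O4 are absent from the product. Geometries, harmonic frequencies and energies are all computed at B3LYP-D3(BJ)/def2-SVP in the gas phase; the two reaction energies told here are taken between the separate, relaxed molecules of the two sides, as the product side's energy less the reactant side's; throughout this class two molecules become one; 298.15 K, every species an ideal gas at 1 atm. In electronic energy the reaction energy is -62.2 kcal/mol, in free energy -45.6 kcal/mol: this step's correction comes to +16.6 kcal/mol. By itself the entropy term is +14.4 kcal/mol: of two molecules' translation and rotation only one molecule's is left in the product; beside the entropy term stands +2.2 kcal/mol of zero-point energy and thermal enthalpy. Class aside, over 22,021 computed steps in which two molecules become one, none larger than 28 non-hydrogen atoms, the corrections centre on a median of +18.1 kcal/mol, with four in five between +16.1 kcal/mol and +19.7 kcal/mol; a step of an unknown class can go by this: add 18.1 kcal/mol to its electronic reaction energy, give or take 2.0 kcal/mol. That margin comes from the classes counted, most of them cycloadditions, and does not hold for every class: many steps that join two molecules add only about 15 kcal/mol. Within the class, over 66 counted steps, the correction has its median at +17.4 kcal/mol; +16.2 kcal/mol to +18.4 kcal/mol holds four of five; the step told here stands inside that range. The reaction energy in free energy of a further step of this class is estimated by its electronic reaction energy plus 17.4 kcal/mol, the margin being 1.2 kcal/mol, that range's farthest reach from its median; the margins told here describe the correction's spread, not the reaction energy's accuracy. On this step the coarser rule gives -44.1 kcal/mol against -45.6 kcal/mol computed: 1.5 kcal/mol apart, inside the coarser rule's margin of 2.0 kcal/mol. The class's rule yields -62.2 kcal/mol plus 17.4 kcal/mol, that is -44.8 kcal/mol, and leaves 0.8 kcal/mol to the computed -45.6 kcal/mol: inside the class's margin of 1.2 kcal/mol; on this step the class's rule is the closer of the two.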